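Student: How close can somebody come to the transition state of this hydrogen shift from the drawing alone, and how high is the barrier?

Let us begin with what the forecaster had. It saw the two structures, the reactant `Fc1c(F)c(F)c([CH2:3]/[CH:1]=[CH:4]\[CH:8]=[CH2:2])c(F)c1F` and the product `Fc1c(F)c(F)c(/[CH:3]=[CH:1]\[CH:4]=[CH:8]/[CH3:2])c(F)c1F`, and it was told which bonds change. It saw no energy, no distance and no bond order from any calculation.

The drawing itself says a good deal. H3 sits on C3, the carbon that also carries the pentafluorophenyl ring. From C3 the chain runs through C1, C4 and C8 to the methylene end C2. In the step H3-C3 breaks and H3-C2 forms. C3-C1 rises to a double bond, and C1-C4 drops to a single bond. C4-C8 rises to a double bond, and C8-C2 drops to a single bond. In the product the diene is joined directly to the ring, whereas in the reactant the saturated carbon C3 stands between them.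

Now the reasoning toward the barrier. The forecaster pictured a hydrogen shared between the two end carbons while the carbon chain carries delocalised character. It reasoned that the aryl ring on one end of the chain would extend this delocalisation and stabilise the transition state. The forecaster thought that the fluorine atoms would leave this effect intact. It also expected the product to be the more stable side, since the forecaster judged the new conjugation with the ring to be a gain. From both effects the forecaster concluded that the barrier should lie below that of a pentadiene without substituents.

For the geometry, the forecaster expected the hydrogen to be roughly midway between C3 and C2, with both partial bonds stretched beyond a normal bond from carbon to hydrogen. The forecaster reasoned that a step with a more stable product should have its saddle point shifted a little toward the reactant. The breaking bond was therefore expected to be somewhat shorter than the forming one. The hydrogen would still be almost equidistant, so the forecaster guessed a central transition state.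

We turn to the calculation, beginning with the geometry. H3 starts from an H3-C3 distance of 1.10 Å at the reactant end of the path. The optimised saddle point has an H3-C3 distance of 1.44 Å at the transition state. On this breaking bond, the forecast of 1.40 Å for H3-C3 is 0.04 Å shorter than the calculated value and counts as a hit. The other contact of the hydrogen comes out as an H3-C2 distance of 1.44 Å. The forecast of 1.46 Å for H3-C2 is 0.02 Å longer than the calculated value and counts as a hit.

How far have the two bonds come at that point? One convention is needed here: bond orders are Wiberg bond orders in the IAO basis and charges are IAO charges, at B3LYP-D3(BJ)/def2-SVP. The saddle point shows H3-C3 with a bond order of 0.45 at the transition state and H3-C2 with a bond order of 0.46. In terms of progress, on average the two forming and breaking bonds stand at 50% of their change in bond order. Regarding the place of the saddle point on the path, the blind forecast that the transition state would be central holds: this is a central transition state.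

The energies remain, and they need their convention too: unless something else is named, an energy here is an electronic energy at ωB97M-V/def2-TZVP on geometries from B3LYP-D3(BJ)/def2-SVP in the gas phase, and a barrier is counted from the reactant at its lowest located minimum. Between the two sides the calculation finds a reaction energy of -1.3 kcal/mol in electronic energy between the separate, relaxed molecules of the two sides at ωB97M-V/def2-TZVP//B3LYP-D3(BJ)/def2-SVP in the gas phase. The climb to the saddle point is a barrier in electronic energy above the reactant at its lowest located minimum at ωB97M-V/def2-TZVP//B3LYP-D3(BJ)/def2-SVP in the gas phase that comes to 40.3 kcal/mol. For this height, the blind forecast of 31.0 kcal/mol for the barrier in electronic energy above the reactant at its lowest located minimum at ωB97M-V/def2-TZVP//B3LYP-D3(BJ)/def2-SVP in the gas phase lies 9.3 kcal/mol under the calculated value.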